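Two bonds have to be made in `CC(C)/[CH:3]=[S+:8]/[O-:7].CC(C)(C)[C:4]#[CH:6]>>CC(C)[C@H:3]1[S:8][O:7][C:4](C(C)(C)C)=[CH:6]1`: C3-C6 and O7-C4. No bond has to be broken. C3-S8 drops to a single bond, and C6-C4 drops to a double bond. S8-O7 is drawn single on both sides of the arrow, and the two atoms stay joined.

Which end of the alkyne goes to which atom of the sulfur compound? The alkyne has two different ends: C6 carries a hydrogen, and C4 carries the tert-butyl group. The sulfur compound offers C3, which bears the isopropyl group and a hydrogen, and O7, which is bonded to S8. As drawn, C3 is joined to C6 and O7 is joined to C4. The tert-butyl group ends up on the ring carbon next to oxygen, and the isopropyl group on the ring carbon next to sulfur.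

What becomes of the formal charges? In the reactant S8 carries a formal plus and O7 a formal minus, and the alkyne carries none. The product as drawn carries no formal charge on any atom.

What does the product look like? It is a ring of five atoms, running C3, S8, O7, C4, C6 and back to C3. Three of these atoms come from the sulfur compound and two from the alkyne. The double bond of the ring lies between C4 and C6. C3 now bears four different substituents, so it is a stereocentre. The isopropyl and tert-butyl groups keep all their own bonds.

What stands between the two ends of the step? The calculation finds a saddle point at which the reacting atoms form a ring of five atoms: C3, C6, C4, O7 and S8.

What does it cost to reach this saddle point?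

No structure was relaxed in a solvent: each number there rests on single points at the gas-phase geometries and is set against the gas phase; energies are electronic, at B3LYP-D3(BJ)/def2-SVP, the barrier counted from the complex of the two partners; 0.5 kcal/mol or less counts as about the same. For this ring closure the calculation gives a barrier of 16.4 kcal/mol in the gas phase.

In acetonitrile the conductor-like model raises the barrier by 1.8 kcal/mol and SMD raises it by 1.3 kcal/mol. In toluene the conductor-like model raises the barrier by 1.0 kcal/mol and SMD raises it by 0.4 kcal/mol: the second counts as about the same as in the gas phase. In the conductor-like model the barrier comes out 0.8 kcal/mol higher in acetonitrile than in toluene.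

The charges are IAO charges. The labelled atoms are C3, S8 and O7 of the sulfur compound and C4 and C6 of the alkyne; C3-C6 and O7-C4 form at them, C3-S8 drops to a single bond and C6-C4 drops to a double bond. At the transition state the labelled atoms bear 0.32 e less charge, signs aside, than at the reactant end of the path. Take 100 steps computed alike whose labelled atoms bear over 0.10 e less charge, signs aside, at the transition state: acetonitrile in the conductor-like model lowers the barrier in 31 of them, leaves it about the same in 35 and raises it in 34; this step is among the 34 with the higher barrier; in SMD acetonitrile raises this step's barrier. With the geometries unchanged, a better level, ωB97M-V/def2-TZVP, gives this step a gas-phase barrier of 23.8 kcal/mol.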